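Read the drawn step before anything else: `CO/[CH:2]=[C:6]([Si](C)(C)C)/[CH:3]=[CH:5]\[CH3:7]>>CO[CH2:2]/[C:6]([Si](C)(C)C)=[CH:3]\[CH:5]=[CH2:7]`. On the left, a methoxy group sits on C2 and a trimethylsilyl group on its neighbour C6. C3 joins C6 to C5, and C5 is bonded to C7, the methyl carbon that carries H7. Five carbons thus run from C2 to C7.

Which bonds must change? H7-C7 breaks and H7-C2 forms. C7-C5 rises to a double bond, and C3-C6 rises to a double bond. C5-C3 drops to a single bond, and C6-C2 drops to a single bond.

The step drawn here, read from left to right, is a [1,5]-sigmatropic hydrogen shift.

How high is the barrier of this step, and how far does its number depend on the kind of energy, the level of theory and the medium? To begin, here the level is ωB97M-V/def2-TZVP//B3LYP-D3(BJ)/def2-SVP in the gas phase, energies are told in electronic energy and a barrier is measured from the reactant at its lowest located minimum, save where something else is named. The calculation gives a barrier of 37.7 kcal/mol above the reactant at its lowest located minimum, in electronic energy at ωB97M-V/def2-TZVP//B3LYP-D3(BJ)/def2-SVP in the gas phase.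

What becomes of this number as vibrations and heat enter? The first correction leads to a barrier of 35.2 kcal/mol above the reactant at its lowest located minimum, in electronic energy with zero-point energy at ωB97M-V/def2-TZVP//B3LYP-D3(BJ)/def2-SVP in the gas phase. The next one brings a barrier of 34.4 kcal/mol above the reactant at its lowest located minimum, in enthalpy at ωB97M-V/def2-TZVP//B3LYP-D3(BJ)/def2-SVP in the gas phase.

The free energy of activation is the difference in Gibbs free energy between the saddle point and the reactant, the quantity that enters the rate of the step. For this quantity the step has a barrier of 36.9 kcal/mol above the reactant at its lowest located minimum, in free energy (harmonic, 1 atm) at ωB97M-V/def2-TZVP//B3LYP-D3(BJ)/def2-SVP in the gas phase. Two choices remain open, the treatment of the low modes and the standard state. A change of the low modes alone leaves a barrier of 36.2 kcal/mol above the reactant at its lowest located minimum, in free energy (low modes after Grimme, 1 atm) at ωB97M-V/def2-TZVP//B3LYP-D3(BJ)/def2-SVP in the gas phase. A change of the standard state alone yields a barrier of 36.9 kcal/mol above the reactant at its lowest located minimum, in free energy (harmonic, 1 M) at ωB97M-V/def2-TZVP//B3LYP-D3(BJ)/def2-SVP in the gas phase. Changing both yields a barrier of 36.2 kcal/mol above the reactant at its lowest located minimum, in free energy (low modes after Grimme, 1 M) at ωB97M-V/def2-TZVP//B3LYP-D3(BJ)/def2-SVP in the gas phase.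

What do other levels of theory give on the same geometries? Here, with the saddle point and the minima on both sides kept as optimised at B3LYP-D3(BJ)/def2-SVP, the barrier in electronic energy above the reactant at its lowest located minimum in the gas phase comes to 33.7 kcal/mol at B3LYP-D3(BJ)/def2-SVP, 35.0 kcal/mol at B3LYP-D3(BJ)/def2-TZVP, 37.1 kcal/mol at M06-2X/6-311+G(d,p), 33.1 kcal/mol at PBE0-D3(BJ)/def2-TZVP and 37.7 kcal/mol at ωB97M-V/def2-TZVP.

How does each compare with the level on which the geometries were optimised? For the first pair, from B3LYP-D3(BJ)/def2-SVP to B3LYP-D3(BJ)/def2-TZVP//B3LYP-D3(BJ)/def2-SVP the barrier, counted from the reactant at its lowest located minimum, rises by 1.3 kcal/mol; both barriers are in electronic energy in the gas phase. For the second, from B3LYP-D3(BJ)/def2-SVP to M06-2X/6-311+G(d,p)//B3LYP-D3(BJ)/def2-SVP the barrier, counted from the reactant at its lowest located minimum, rises by 3.4 kcal/mol; both barriers are in electronic energy in the gas phase. For the third, from B3LYP-D3(BJ)/def2-SVP to PBE0-D3(BJ)/def2-TZVP//B3LYP-D3(BJ)/def2-SVP the barrier, counted from the reactant at its lowest located minimum, moves by 0.6 kcal/mol: the two values count as about the same; both barriers are in electronic energy in the gas phase.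

Does a surrounding continuum move the barrier? In the first solvent, the barrier, counted from the reactant at its lowest located minimum, moves by 0.1 kcal/mol on the way from the gas phase into a conductor-like polarizable continuum model of acetonitrile, at B3LYP-D3(BJ)/def2-SVP, in electronic energy: the two values count as about the same. With the second model of that solvent, the barrier, counted from the reactant at its lowest located minimum, moves by 0.1 kcal/mol on the way from the gas phase into the SMD (solvation model based on density) continuum model of acetonitrile, at B3LYP-D3(BJ)/def2-SVP, in electronic energy: the two values count as about the same. Turning to the other solvent, the barrier, counted from the reactant at its lowest located minimum, moves by 0.1 kcal/mol on the way from the gas phase into a conductor-like polarizable continuum model of toluene, at B3LYP-D3(BJ)/def2-SVP, in electronic energy: the two values count as about the same. With its second model, the barrier, counted from the reactant at its lowest located minimum, moves by 0.1 kcal/mol on the way from the gas phase into the SMD (solvation model based on density) continuum model of toluene, at B3LYP-D3(BJ)/def2-SVP, in electronic energy: the two values count as about the same.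

Where does the step lead?

The path has a reaction energy that comes to 6.5 kcal/mol between the minima at the two ends of the path, in electronic energy at B3LYP-D3(BJ)/def2-SVP in the gas phase.

The step ends with a reaction energy that comes to 5.9 kcal/mol between the minima at the two ends of the path, in electronic energy at ωB97M-V/def2-TZVP//B3LYP-D3(BJ)/def2-SVP in the gas phase.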